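`[H]/N=[C:5](/[NH2:4])[C@:6](C)(N)[C:1]#N`

What does this molecule do in this step, and how should I read the barrier that a paper gives for it?

Begin with the ring of four reacting atoms at the saddle point, C5, N4, C1 and C6, and with the reaction as drawn: `[H]/N=[C:5](/[NH2:4])[C@:6](C)(N)[C:1]#N>>C[C:6](N)=[C:5]=N.N#[C:1][NH2:4]`. What changes in this step is this: a carbon-nitrogen bond forms, a carbon-carbon bond breaks, a carbon-nitrogen bond breaks and a carbon-carbon single bond becomes a double bond; the class of this step holds steps that start from one molecule, taken from two public data sets and computed anew, that share one pattern of such changes with it. For the class it counts which bonds change and which of them share an atom, nothing else in the molecule; no member has more than 10 non-hydrogen atoms.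

Now the atoms themselves. The reactant `[H]/N=[C:5](/[NH2:4])[C@:6](C)(N)[C:1]#N` is one open-chain molecule built on C6, a stereocentre as drawn. C6 carries a methyl group, an amino group, the cyano carbon C1 and the amidine carbon C5. C5 bears the amino nitrogen N4 and a double bond to an imino nitrogen with its hydrogen. C1 bears a triple bond to its nitrogen, and C6 is its one other neighbour. N4 is the atom that changes partner: C5-N4 breaks and the new bond N4-C1 forms. C6-C1 breaks as well, and C6-C5 rises to a double bond. One molecule becomes two. In the ketenimine `C[C:6](N)=[C:5]=N`, C5 now has two double bonds, to C6 and to its nitrogen, and C6 has three neighbours and is no stereocentre. In cyanamide `N#[C:1][NH2:4]`, C1 now bears N4 as an amino group.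

One level throughout, B3LYP-D3(BJ)/def2-SVP, geometries and harmonic frequencies included; 298.15 K, an ideal gas at 1 atm; in this class one molecule passes through the saddle point; each barrier is taken from the minimum at the reactant end of the path. The Gibbs free energy of activation is the electronic barrier plus the changes in zero-point energy and thermal enthalpy, plus the entropy term, which is minus the temperature times the change in entropy. -3.3 kcal/mol: that is the correction of this step, whose barrier is 88.9 kcal/mol in electronic energy and 85.6 kcal/mol in free energy. 387 steps counted for the class: a median correction of -1.9 kcal/mol, four in five between -3.4 kcal/mol and -0.8 kcal/mol; this step's correction lies inside that range. An estimate for a further step of the class: its electronic barrier with 1.9 kcal/mol taken off, give or take 1.5 kcal/mol; at least four counted steps in five bear that out. Checked on this step itself: 87.0 kcal/mol from the rule, 85.6 kcal/mol from the calculation, a distance of 1.4 kcal/mol, inside the margin.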